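In `C/[N:3]=[N+:9](\C)[N-:7]C(=O)C(F)F.FC(F)[C:5]#[CH:8]>>C[N:3]1[N:9](C)[N:7](C(=O)C(F)F)[CH:8]=[C:5]1C(F)F`, two bonds have to be made, N3-C5 and N7-C8, and none has to be broken. As drawn, from left to right, this step is a 1,3-dipolar cycloaddition of an azimine to an alkyne. The azimine `C/[N:3]=[N+:9](\C)[N-:7]C(=O)C(F)F` is an open chain of three nitrogen atoms, N3, N9 and N7, with N9 in the middle. N3 is the end joined to N9 by a double bond, and it bears a methyl group. N9 bears the second methyl group and the formal positive charge. N7, the other end, is joined to N9 by a single bond, bears the formal negative charge and carries a difluoroacetyl group through its carbonyl carbon. The alkyne `FC(F)[C:5]#[CH:8]` is terminal: C8 bears the hydrogen atom, and C5 bears a difluoromethyl group. On the product side stands `C[N:3]1[N:9](C)[N:7](C(=O)C(F)F)[CH:8]=[C:5]1C(F)F`, a ring of five atoms in the order N3, N9, N7, C8, C5. The new bond N3-C5 joins the end of the chain that bears a methyl group to the alkyne carbon that bears the difluoromethyl group. The new bond N7-C8 joins the end that bears the difluoroacetyl group to the alkyne carbon that bears the hydrogen atom. N3-N9 drops to a single bond. C5-C8, a triple bond in the alkyne, is the one double bond of the ring. Each of the three ring nitrogen atoms has three single bonds and is formally neutral. By reaction energy is meant the difference between the separate, relaxed molecules of the two sides; all energies are electronic energies in the gas phase; only the level of the energy changes: the geometries are those of B3LYP-D3(BJ)/def2-SVP. At M06-2X/def2-TZVP this step's reaction energy is -63.6 kcal/mol; at ωB97M-V/def2-TZVP it is -65.7 kcal/mol; that is a shift of -2.1 kcal/mol. In this class, with 413 steps counted, the shift has its median at -2.8 kcal/mol; -3.7 kcal/mol to -1.8 kcal/mol holds eight of ten; among those counted, this step lies inside that span. Given a further step of the class, the estimate of the reaction energy at ωB97M-V/def2-TZVP is the value at M06-2X/def2-TZVP less 2.8 kcal/mol, give or take 1.0 kcal/mol, that span's farthest reach from its median; the margin is on the shift between the two levels alone, not on how accurate either level is. Applied to this step, the rule turns -63.6 kcal/mol into -66.4 kcal/mol (less 2.8 kcal/mol); the value computed at ωB97M-V/def2-TZVP is -65.7 kcal/mol, 0.7 kcal/mol away, inside the margin.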